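In the step `CC(=O)OC[N+:4](=[CH2:6])[CH-:9]/[C:1](C)=[C:3](/C)[CH3:7]>>CC(=O)OC[N:4]([CH3:6])/[CH:9]=[C:1](/C)[C:3](C)=[CH2:7]`, N4 carries three carbon substituents: the methylene carbon C6, the carbon C9 and an acetoxymethyl group. C9 is bonded to C1, which bears a methyl group and is drawn doubly bonded to C3. C3 carries two methyl groups, and one of them is C7, the carbon that holds H7. The formal positive charge stands on N4, and the formal negative charge stands on C9. The step drawn here, read from left to right, is a [1,6] shift of hydrogen from a methyl group, cis to the dipole on the far carbon of the vinyl group, to the methylene end of a vinyl azomethine ylide, giving an N-methyl-1-aminodiene.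

The H7-C7 bond breaks and the H7-C6 bond forms. In the drawing, C3-C1 drops to a single bond and N4-C6 drops to a single bond, while C7-C3 rises to a double bond and C1-C9 rises to a double bond. In the product, C6 is a methyl group on N4, and C9, C1, C3 and C7 make up the diene chain.

The saddle point and the minima on both sides were optimised at B3LYP-D3(BJ)/def2-SVP in the gas phase, and each other level in this account is a single point on those structures. How high is the barrier at the level of the optimisation? What do the two single-point levels give for the same saddle point? How far do their values stand from the first one?

Unless the sentence names something else, read every energy as electronic energy at B3LYP-D3(BJ)/def2-SVP in the gas phase and every barrier as measured from the reactant at its lowest located minimum. The optimisation level itself places the saddle point at a 2.0 kcal/mol barrier at B3LYP-D3(BJ)/def2-SVP in the gas phase, in electronic energy, above the reactant at its lowest located minimum. Changing the basis set gives a 2.1 kcal/mol barrier at B3LYP-D3(BJ)/6-31G(d)//B3LYP-D3(BJ)/def2-SVP in the gas phase, in electronic energy, above the reactant at its lowest located minimum. A different functional with a different basis set gives a 5.1 kcal/mol barrier at ωB97M-V/def2-TZVP//B3LYP-D3(BJ)/def2-SVP in the gas phase, in electronic energy, above the reactant at its lowest located minimum.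

The two ends of the step can be compared in the same way. The calculation has a -27.3 kcal/mol reaction energy at B3LYP-D3(BJ)/def2-SVP in the gas phase, in electronic energy, between the reactant and the product, each at its lowest located minimum. The first single-point level yields a -29.1 kcal/mol reaction energy at B3LYP-D3(BJ)/6-31G(d)//B3LYP-D3(BJ)/def2-SVP in the gas phase, in electronic energy, between the reactant and the product, each at its lowest located minimum. The second yields a -31.8 kcal/mol reaction energy at ωB97M-V/def2-TZVP//B3LYP-D3(BJ)/def2-SVP in the gas phase, in electronic energy, between the reactant and the product, each at its lowest located minimum.

Now the barriers once again, each set against the optimisation level. From B3LYP-D3(BJ)/def2-SVP to B3LYP-D3(BJ)/6-31G(d)//B3LYP-D3(BJ)/def2-SVP the barrier, counted from the reactant at its lowest located minimum, moves by 0.1 kcal/mol: the two values count as about the same; both barriers are in electronic energy in the gas phase. From B3LYP-D3(BJ)/def2-SVP to ωB97M-V/def2-TZVP//B3LYP-D3(BJ)/def2-SVP the barrier, counted from the reactant at its lowest located minimum, rises by 3.1 kcal/mol; both barriers are in electronic energy in the gas phase.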